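How high is the barrier of this step, when one saddle point can carry several numbers?

Read the structures first: `FC(F)(F)[C:2]#[N+:4][O-:1].CC(=O)C1=CC(=O)[CH:8]=[CH:7]C1=O>>CC(=O)C1=CC(=O)[C@@H:8]2[C:2](C(F)(F)F)=[N:4][O:1][C@@H:7]2C1=O`. C2 bears the trifluoromethyl group and is bonded to N4, which is bonded to O1. C7 and C8 are the two ring carbons joined by a double bond. Each carries one hydrogen, and each is bonded to a ring carbonyl carbon. The acetyl group sits on the ring carbon next to the carbonyl carbon bonded to C7. Two bonds form, C2-C8 and O1-C7, and C8-C7 drops to a single bond. C2-N4 is drawn triple on the left and double on the right. The product holds a five-membered ring made of C2, N4, O1, C7 and C8.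

As drawn, from left to right, this step is a 1,3-dipolar cycloaddition of a nitrile oxide to an alkene.

The forecaster reasoned that the trifluoromethyl group would lower the frontier orbitals of the dipole. The forecaster judged that the carbonyl groups on both sides of C7 and C8 would make that double bond strongly electron-poor. It reasoned that such a pairing would weaken the normal frontier interaction and improve the inverse one. The forecaster expected a barrier somewhat below that of an unactivated alkene with an unactivated nitrile oxide. The forecaster reasoned that trading two pi bonds for two new sigma bonds would release a great deal of energy. It expected part of that gain to be paid back by lost conjugation in the ring and by the fused product framework.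

To keep the count straight, unless the sentence names something else, read every energy as electronic energy at ωB97M-V/def2-TZVP on geometries from B3LYP-D3(BJ)/def2-SVP in the gas phase and every barrier as measured from the separated molecules. The calculation places the saddle point at a 9.6 kcal/mol barrier in electronic energy above the separated molecules at ωB97M-V/def2-TZVP//B3LYP-D3(BJ)/def2-SVP in the gas phase.

The blind forecast of 11.0 kcal/mol for the barrier in electronic energy above the separated molecules at ωB97M-V/def2-TZVP//B3LYP-D3(BJ)/def2-SVP in the gas phase proved 1.4 kcal/mol too high, which counts as a hit.

Now walk from one kind of energy to the next. Zero-point energy brings a 10.0 kcal/mol barrier in electronic energy with zero-point energy above the separated molecules at ωB97M-V/def2-TZVP//B3LYP-D3(BJ)/def2-SVP in the gas phase. Enthalpy comes next, with a 9.7 kcal/mol barrier in enthalpy above the separated molecules at ωB97M-V/def2-TZVP//B3LYP-D3(BJ)/def2-SVP in the gas phase. Free energy enters with a 23.9 kcal/mol barrier in free energy (harmonic, 1 atm) above the separated molecules at ωB97M-V/def2-TZVP//B3LYP-D3(BJ)/def2-SVP in the gas phase. Treating the low modes after Grimme yields a 24.3 kcal/mol barrier in free energy (low modes after Grimme, 1 atm) above the separated molecules at ωB97M-V/def2-TZVP//B3LYP-D3(BJ)/def2-SVP in the gas phase.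

The standard state of a free energy for dissolved molecules is the fixed molar concentration at which every species is counted, in place of a fixed pressure. On that footing the harmonic treatment yields a 22.0 kcal/mol barrier in free energy (harmonic, 1 M) above the separated molecules at ωB97M-V/def2-TZVP//B3LYP-D3(BJ)/def2-SVP in the gas phase. The Grimme treatment of the low modes then yields a 22.4 kcal/mol barrier in free energy (low modes after Grimme, 1 M) above the separated molecules at ωB97M-V/def2-TZVP//B3LYP-D3(BJ)/def2-SVP in the gas phase.

From where is all this counted? So far every count started at the separated molecules. The two partners also form a complex, the minimum at the reactant end of the path. From that zero the calculation finds a 15.2 kcal/mol barrier in electronic energy above the complex of the two partners at ωB97M-V/def2-TZVP//B3LYP-D3(BJ)/def2-SVP in the gas phase. The same zero yields a 16.5 kcal/mol barrier in free energy (low modes after Grimme, 1 M) above the complex of the two partners at ωB97M-V/def2-TZVP//B3LYP-D3(BJ)/def2-SVP in the gas phase.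

And where does the step lead? The path ends with a -40.6 kcal/mol reaction energy in electronic energy between the minima at the two ends of the path at ωB97M-V/def2-TZVP//B3LYP-D3(BJ)/def2-SVP in the gas phase. The geometry method gives a -30.7 kcal/mol reaction energy in electronic energy between the minima at the two ends of the path at B3LYP-D3(BJ)/def2-SVP in the gas phase. The separate molecules show a -46.2 kcal/mol reaction energy in electronic energy between the separate, relaxed molecules of the two sides at ωB97M-V/def2-TZVP//B3LYP-D3(BJ)/def2-SVP in the gas phase.

The blind forecast of -31.0 kcal/mol for the reaction energy in electronic energy between the separate, relaxed molecules of the two sides at ωB97M-V/def2-TZVP//B3LYP-D3(BJ)/def2-SVP in the gas phase proved 15.2 kcal/mol too high.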